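Which bonds change in this step, and what does each molecule become?

Let us begin with the drawing: `COC(=O)[CH2:5][CH2:4][S@:7](C)=[O:1]>>COC(=O)[CH:5]=[CH2:4].C[S:7][OH:1]`.

As drawn, from left to right, this step is a sulfoxide syn elimination.

The reactant is a methyl ester with a two-carbon chain on its carbonyl carbon. C5 stands next to the ester carbonyl and carries H5. C4 is a methylene carbon joined to C5 and S7. S7 bears a methyl group and the doubly bonded O1, and it is a stereocentre as drawn. In this step, the C4-S7 bond breaks and the H5-C5 bond breaks. H5 passes from C5 to O1, and the H5-O1 bond forms. C5-C4 rises to a double bond. One product is an unsaturated methyl ester with the ester group on C5 and a methylene end at C4. In the other product, S7 bears the methyl group and a single bond to O1, which carries the former H5.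

All barriers rest on electronic energies from B3LYP-D3(BJ)/def2-SVP; every structure stays as optimised in the gas phase; a solvent model changes the energy alone; the zero of every barrier is the reactant at its lowest located minimum.

The barrier of this step is 16.1 kcal/mol in the gas phase, 17.3 kcal/mol in a conductor-like polarizable continuum model of toluene; the shift with the change of medium is +1.2 kcal/mol.

Among the steps counted for the class, 106 in all, a median shift of +1.1 kcal/mol is found, and a span of +0.4 kcal/mol to +1.6 kcal/mol for eight of ten; this step is one of the counted; it lies within that span.

As for a further step of this class, the barrier in the gas phase plus 1.1 kcal/mol serves as the estimate of the one in the conductor-like model of toluene; that estimate has a margin of 0.7 kcal/mol (so far does the span reach from its median); the margin speaks of the shift alone and leaves open whether the continuum model is right; with 0.7 kcal/mol of margin on 1.1 kcal/mol, eight cases of ten share the sign of the shift, while its size runs from +0.4 kcal/mol to +1.6 kcal/mol.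

With this step's own numbers the rule reads 16.1 kcal/mol plus 1.1 kcal/mol, or 17.2 kcal/mol; the calculation in the conductor-like model of toluene gives 17.3 kcal/mol, so that 0.1 kcal/mol lies between the two, inside the margin; had nothing been added, 1.2 kcal/mol would lie between the two. The def2-SVP basis is too small for the bonds of oxidised sulfur. This step's gas-phase barrier is better taken from ωB97M-V/def2-TZVP, which on the same geometries gives 25.3 kcal/mol.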